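The reaction as drawn is `[H]/[O+:8]=[C-:1]/[CH:3](C)/[C:9](C)=C/N>>C[C:9](=C\N)/[C:1]([OH:8])=[CH:3]\C`, and the groups at its reacting atoms can be read straight off it: O8 bears a hydrogen, C3 bears a hydrogen and a methyl group, and C9 bears a methyl group and a double bond to a carbon that carries an amino group. A class here gathers steps in which the same bonds change; in this step a carbon-carbon bond forms, a carbon-carbon bond breaks, a carbon-carbon single bond becomes a double bond and a carbon-oxygen double bond becomes a single bond; its fellow members are steps that start from one molecule, from a public data set, recomputed here. For the class it counts which bonds change and which of them share an atom, nothing else in the molecule; no member has more than 10 non-hydrogen atoms.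

The reactant `[H]/[O+:8]=[C-:1]/[CH:3](C)/[C:9](C)=C/N` is an open chain. C1 has two neighbours, O8 and C3, and carries no hydrogen; across the double bond between them, C1 is drawn with a formal negative charge and O8 with a formal positive charge. C9 is joined to C3 by a single bond, so the alkenyl arm that begins at C9 stands one carbon away from C1. In the step this arm shifts over from C3 to C1: C9-C3 breaks and C1-C9 forms. At the saddle point C1, C3 and C9 form a three-membered ring, with O8 outside it. C1-O8 drops to a single bond, C1-C3 rises to a double bond, and both formal charges are gone. The product `C/[CH:3]=[C:1]([OH:8])\[C:9](C)=C\N` is an enol: C1 now bears a hydroxyl group and C9 and is double-bonded to C3, and C3 bears its methyl group and hydrogen on that new double bond.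

Both barriers are electronic energies in the gas phase, counted from the minimum at the reactant end of the path, on geometries from B3LYP-D3(BJ)/def2-SVP. +0.3 kcal/mol: by so much this step's barrier moves from B3LYP/def2-SVP, 22.3 kcal/mol, to B3LYP-D3(BJ)/def2-SVP, 22.6 kcal/mol. That move has a median of +0.1 kcal/mol in its class (62 steps computed alike) and runs from -0.1 kcal/mol to +0.5 kcal/mol in eight of ten: this step lies inside that span. The class's median move is small, +0.1 kcal/mol, so it is the allowance that counts; the barrier at B3LYP-D3(BJ)/def2-SVP of a next step computed alike is estimated by its barrier at B3LYP/def2-SVP with the class's median added, give or take 0.4 kcal/mol: of the steps counted, eight of ten or more bear that out. For this step the sum of 22.3 kcal/mol and the median is 22.4 kcal/mol; the barrier at B3LYP-D3(BJ)/def2-SVP is 22.6 kcal/mol, 0.2 kcal/mol away, within the allowance; without the median the distance is 0.3 kcal/mol. This step belongs to the 62 steps counted.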